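The bonds to make and break in `C[N+:4](C)(C)[N-:8][C:6](=[O:7])[CH2:1]C#N>>C[N:4](C)C.N#C[CH2:1][N:8]=[C:6]=[O:7]` are named by the labels: C1-N8 has to form, while C1-C6 and N8-N4 have to break. As drawn, from left to right, this step is a Curtius-type rearrangement of an N-acyl aminimide, the carbon group passing from the acyl carbon to nitrogen as the tertiary amine leaves. The reactant is one neutral molecule that carries two formal charges on neighbouring atoms. N4 bears three methyl groups and the positive charge. N8, joined to N4 by a single bond, bears the negative charge and has the acyl carbon C6 as its other neighbour. C6 is double-bonded to O7 and single-bonded to C1. C1 is a methylene carbon with two hydrogens, and its fourth bond goes to the cyano group. On the product side stand two neutral molecules. N4 ends up in trimethylamine, an amine nitrogen with its three methyl groups and no charge. The other molecule is cyanomethyl isocyanate: N8 now bears C1, C6-N8 rises to a double bond, and C6 stands between N8 and O7 as the central carbon of the isocyanate group. B3LYP-D3(BJ)/def2-SVP, gas phase, for energies, geometries and harmonic frequencies alike; in this class one molecule passes through the saddle point, and both barriers count from the reactant at its lowest located minimum. A barrier with zero-point energy is the electronic barrier plus the change in the energy that vibrations retain at absolute zero. This step has an electronic barrier of 35.8 kcal/mol; with zero-point energy it stands at 31.7 kcal/mol: a correction of -4.1 kcal/mol. In the 33 steps counted for this class the median correction is -4.0 kcal/mol, four in five from -4.2 kcal/mol to -3.9 kcal/mol; this step's correction lies inside that range. On a further step of the class take 4.0 kcal/mol off the electronic barrier and keep a margin of 0.2 kcal/mol: that held in at least four of five counted steps. 35.8 kcal/mol less 4.0 kcal/mol leaves 31.8 kcal/mol; computed: 31.7 kcal/mol; the gap, 0.1 kcal/mol, lies inside the margin.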